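A: Look at what sits around the reacting atoms in `c1ccc(N2CC[C:5](=[O+:3][O-:8])CC2)cc1>>c1ccc(N2CC[C:5]3(CC2)[O:8][O:3]3)cc1`. The drawn ring is six-membered and holds one nitrogen, which carries a phenyl group. C5 is the ring carbon opposite that nitrogen, and on each side two methylene groups link the two atoms.

B: So the reacting carbon has no substituent beyond the ring itself?

A: Right. C5 bears its two ring bonds and O3, and there is no hydrogen on it.

B: And the two oxygens?

A: O3 stands on C5 by a double bond and bears the formal plus charge. O8 stands on O3 alone and bears the formal minus charge.

B: What has to change between the two drawings?

A: C5-O8 forms, and C5-O3 drops to a single bond. The product holds a three-membered ring of one carbon and two oxygens, and that ring shares its carbon with the six-membered ring.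

A: The step drawn here, read from left to right, is a closure of a carbonyl oxide to a dioxirane.

A: For the bonds and atoms we come to, the bond orders are of Wiberg's kind, in the IAO basis and the charges are IAO charges, at B3LYP-D3(BJ)/def2-SVP.

B: Then the open questions. How long is the new bond at the transition state? How far has it come in bond order, and what has happened to C5-O3 by then?

A: The optimised transition state has C5-O8 measuring 2.00 Å at the transition state, and the closed ring has C5-O8 measuring 1.39 Å at the product end of the path. The calculation finds a bond order of 0.37 for C5-O8 at the transition state and a bond order of 1.33 for C5-O3. C5-O8 has covered 10% of the way to its product bond order.

B: Where does that place the saddle point between the two ends?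

A: This is an early transition state.

B: Which of the two atoms of the new bond sees its charge move on the way there?

A: On the carbon side there is C5 with a charge of 0.29 e at the reactant end of the path, and then C5 with a charge of 0.42 e at the transition state. On the terminal oxygen there is O8 with a charge of -0.46 e at the reactant end of the path, and then O8 with a charge of -0.44 e at the transition state.

B: Is there an intermediate on the way, or a single passage?

A: The path runs in one stage.

B: How high is the climb, and where does the step end?

A: The setting, unless another is named: electronic energy, ωB97M-V/def2-TZVP//B3LYP-D3(BJ)/def2-SVP, the gas phase, with a barrier measured from the reactant at its lowest located minimum. The climb comes out as a barrier of 19.4 kcal/mol in electronic energy above the reactant at its lowest located minimum at ωB97M-V/def2-TZVP//B3LYP-D3(BJ)/def2-SVP in the gas phase. The step closes with a reaction energy of -25.4 kcal/mol in electronic energy between the reactant and the product, each at its lowest located minimum at ωB97M-V/def2-TZVP//B3LYP-D3(BJ)/def2-SVP in the gas phase.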